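Read as drawn, `C[C:5]1=[CH:1][CH:3]=[CH:7]C1.C[C:8]#[C:9]C#N>>C[C@@:5]12C[C@@H:7]([CH:3]=[CH:1]1)[C:9](C#N)=[C:8]2C` places a methyl group on C5 of the five-membered ring and a hydrogen on C7, the other end of the diene. The alkyne carries a methyl group on C8 and a cyano group on C9. As drawn, from left to right, this step is a Diels-Alder reaction with an alkyne as the dienophile. C5-C8 and C7-C9 are the two new bonds. C1-C3 rises to a double bond, C5-C1 and C3-C7 drop to single bonds, and C8-C9 drops to a double bond. The ring methylene ends as a one-carbon bridge between C5 and C7.

From the structures one would expect the cyano group on C9 to withdraw density from the alkyne and lower its empty orbital. That should speed the addition relative to an unactivated alkyne. The methyl group on C8 should push density back and partly cancel this activation. The methyl group on C5 might raise the filled orbital of the diene slightly. The forecaster reasoned that C5 would have to bond to the methyl-bearing C8 and that the two methyl groups would approach each other. The forecaster argued that a locked cyclic diene would pay no conformational cost. The forecaster judged the barrier by weighing the cyano activation against that methyl-on-methyl contact. For the reaction energy, the forecaster reasoned that trading two pi bonds for two sigma bonds should pay off strongly. The forecaster expected the bicyclic product to pay a ring penalty at the one-carbon bridge. The cyano group was expected to lose part of its conjugation with the alkyne and to gain conjugation with the new alkene. The forecaster assumed that electronic energies would make the addition look more exothermic than enthalpies.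

What follows is electronic energy at ωB97M-V/def2-TZVP on geometries from B3LYP-D3(BJ)/def2-SVP in the gas phase, with each barrier counted from the separated molecules, wherever nothing else is named. The saddle point has a barrier that comes to 18.6 kcal/mol above the separated molecules, in electronic energy at ωB97M-V/def2-TZVP//B3LYP-D3(BJ)/def2-SVP in the gas phase. On the height of this barrier, the blind forecast of 17.0 kcal/mol for the barrier in electronic energy above the separated molecules at ωB97M-V/def2-TZVP//B3LYP-D3(BJ)/def2-SVP in the gas phase turned out 1.6 kcal/mol too low, which counts as a hit.

Zero-point energy enters next, and the same saddle point then has a barrier that comes to 20.3 kcal/mol above the separated molecules, in electronic energy with zero-point energy at ωB97M-V/def2-TZVP//B3LYP-D3(BJ)/def2-SVP in the gas phase. Enthalpy brings a barrier that comes to 19.5 kcal/mol above the separated molecules, in enthalpy at ωB97M-V/def2-TZVP//B3LYP-D3(BJ)/def2-SVP in the gas phase. With free energy the saddle point has a barrier that comes to 32.4 kcal/mol above the separated molecules, in free energy (harmonic, 1 atm) at ωB97M-V/def2-TZVP//B3LYP-D3(BJ)/def2-SVP in the gas phase. The treatment of low modes after Grimme gives each vibration an entropy between that of a harmonic oscillator and that of a free rotor, closer to the rotor the softer the vibration, while zero-point energy and enthalpy stay harmonic. That treatment yields a barrier that comes to 32.7 kcal/mol above the separated molecules, in free energy (low modes after Grimme, 1 atm) at ωB97M-V/def2-TZVP//B3LYP-D3(BJ)/def2-SVP in the gas phase. A change of standard state gives a barrier that comes to 30.5 kcal/mol above the separated molecules, in free energy (harmonic, 1 M) at ωB97M-V/def2-TZVP//B3LYP-D3(BJ)/def2-SVP in the gas phase. The same change with the Grimme treatment gives a barrier that comes to 30.8 kcal/mol above the separated molecules, in free energy (low modes after Grimme, 1 M) at ωB97M-V/def2-TZVP//B3LYP-D3(BJ)/def2-SVP in the gas phase.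

The step leads on to the bridged product. The calculation gives a reaction energy of -33.7 kcal/mol between the minima at the two ends of the path, in electronic energy at ωB97M-V/def2-TZVP//B3LYP-D3(BJ)/def2-SVP in the gas phase. The geometry method has a reaction energy of -29.2 kcal/mol between the minima at the two ends of the path, in electronic energy at B3LYP-D3(BJ)/def2-SVP in the gas phase. The step also has a reaction energy of -37.8 kcal/mol between the separate, relaxed molecules of the two sides, in electronic energy at ωB97M-V/def2-TZVP//B3LYP-D3(BJ)/def2-SVP in the gas phase. The blind forecast of -39.0 kcal/mol for the reaction energy in electronic energy between the separate, relaxed molecules of the two sides at ωB97M-V/def2-TZVP//B3LYP-D3(BJ)/def2-SVP in the gas phase turned out 1.2 kcal/mol too low, which counts as a hit.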